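`C[CH2:1][OH:4].C1COC(C[CH:8]=[O:5])O1>>C[CH:1]=[O:4].C1COC(C[CH2:8][OH:5])O1`

`C[CH2:1][OH:4].COC(C[CH:8]=[O:5])OC>>C[CH:1]=[O:4].COC(C[CH2:8][OH:5])OC`

One class holds both reactions shown: taken from left to right as drawn, either one is an uncatalysed transfer of two hydrogens from an alcohol to a carbonyl group.

One change separates the two: the 1,3-dioxolan-2-yl member has a five-membered ring, with two oxygens on one carbon and a two-carbon bridge linking those oxygens, while the dimethoxymethyl member has two separate methoxy groups on that carbon. Left-hand side, for both members: ethanol plus an aldehyde that carries the member's group. Right-hand side, for both: acetaldehyde plus the primary alcohol with the carbon skeleton of that aldehyde. Bonds on the right that the left lacks: H1-C8 and H4-O5. Gone from the left: H1-C1 and O4-H4. Also, C1-O4 rises to a double bond, and C8-O5 drops to a single bond. Now where the group sits. It is on no atom whose bonds change, and it is next to none of them either: a methylene lies between it and C8. On the left, that methylene joins the group to the aldehyde carbon C8; on the right, it joins the group to C8 of the alcohol, which now bears the hydroxyl oxygen O5. Ethanol and acetaldehyde carry no part of the group.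

The structures of reactants and products were optimised once, in the gas phase, and both media use them; right-hand side less left-hand side, taken between the separate, relaxed molecules of the two sides: that is either member's reaction energy; a difference of 1.0 kcal/mol or less is too close to call; above that, the lower reaction energy is the more negative or less positive one; neither the kind of energy nor the level changes: each number is an electronic reaction energy at B3LYP-D3(BJ)/def2-SVP.

In the gas phase the 1,3-dioxolan-2-yl member shows a reaction energy of -4.6 kcal/mol, the dimethoxymethyl member one of -0.9 kcal/mol; the difference comes to 3.7 kcal/mol, and the lower value belongs to the 1,3-dioxolan-2-yl member.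

For the reaction energy in a conductor-like polarizable continuum model of acetonitrile the calculation returns -3.8 kcal/mol for the 1,3-dioxolan-2-yl member and -1.7 kcal/mol for the dimethoxymethyl member: a difference of 2.1 kcal/mol, and the 1,3-dioxolan-2-yl member lies lower.

The dimethoxymethyl member's reaction energy less the 1,3-dioxolan-2-yl member's equals the energy of an exchange on paper, in which the dimethoxymethyl member's reaction runs forwards and the 1,3-dioxolan-2-yl member's backwards.

The 1,3-dioxolan-2-yl member's reaction energy shifts by +0.8 kcal/mol between the gas phase and the conductor-like model of acetonitrile; the dimethoxymethyl member's shifts by -0.8 kcal/mol; that takes the difference from +3.7 kcal/mol to +2.1 kcal/mol: a change of 1.6 kcal/mol.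

From 215 reactions of this class 242 pairs were formed and counted: by size, reaction energies shift by 0.8 kcal/mol in the median and differences change by 0.5 kcal/mol; eight in ten differences change by no more than 1.1 kcal/mol; ranking is possible in the gas phase for 153 pairs: in the conductor-like model of acetonitrile the ranking comes out the same in 143, opposite in none, too close to call in 10; this pair was itself counted.

For one more pair from the class, the difference in the conductor-like model of acetonitrile can be put equal to the one in the gas phase, a rule that is off by 1.1 kcal/mol or less eight times out of ten; in 143 of the 153 ranked pairs the lower member stays the same; for a single reaction energy the median shift is 0.8 kcal/mol, above the difference's 0.5 kcal/mol yet under two times that; the counts compare one setting with the other and give no verdict on the continuum model.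

Held against that rule, this pair's difference changes by 1.6 kcal/mol, outside the rule's 1.1 kcal/mol; the 1,3-dioxolan-2-yl member stays the lower member, in the gas phase and in the conductor-like model of acetonitrile.

How often such an estimate holds was counted on some computed cases of the class; for further cases it may hold less often.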